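In `Cc1c[n:7][c:3]([N:6]=[N+:2]=[N-:4])s1>>Cc1c[n:7]2[c:3](s1)[n:6][n:2][n:4]2` the one bond that has to be made is N7-N4, between the ring nitrogen and the end nitrogen of the azide group, and the drawing shows nothing being broken outright. The azide group sits on C3, the ring carbon that stands between N7 and the sulfur. Its chain runs from C3 through N6 and N2 out to N4, and joining N4 to N7 closes a ring through C3. The methyl group stands on the carbon next to the sulfur and takes no part in the bonds that change. The starting molecule has one ring, a five-membered thiazole. The product has two five-membered rings sharing a bond, and the new ring holds four nitrogens and one carbon.

The step drawn here, read from left to right, is an azide-tetrazole ring closure.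

Three bonds already in place take part as well. By bond order is meant the Wiberg bond order in the IAO basis. In the calculation, the bond order goes up for C3-N6 and down for N2-N4 and N7-C3.

A chemist looking at this molecule has plain questions. How high is the pass between the two ends? Where on the path does its top lie, and how far apart do N7 and N4 stand there? Does the path run in one go or in stages? Where does the new bond stand at the middle of its change? And how does the product end compare in energy with the start?

Energies are given in electronic energy at B3LYP-D3(BJ)/def2-SVP in the gas phase, unless something else is named, and a barrier is counted from the minimum at the reactant end of the path. The distance to follow is the gap between N7 and N4, the one new bond of the step. 2% into the stretch of the path in which the bonds change, the electronic energy at B3LYP-D3(BJ)/def2-SVP in the gas phase stands at 16.4 kcal/mol above the minimum at the reactant end of the path; N7-N4 is 2.43 Å long (bond order 0.10).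

The next place to look is the top of the pass, with the same pair of atoms in view. The transition state lies at 49% of the stretch of the path in which the bonds change. 49% into the stretch of the path in which the bonds change, the electronic energy at B3LYP-D3(BJ)/def2-SVP in the gas phase stands at 23.7 kcal/mol above the minimum at the reactant end of the path; N7-N4 is 1.95 Å long (bond order 0.48). The climb comes out as a barrier of 23.7 kcal/mol in electronic energy above the minimum at the reactant end of the path at B3LYP-D3(BJ)/def2-SVP in the gas phase, set beside a barrier of 21.7 kcal/mol in electronic energy above the minimum at the reactant end of the path at ωB97M-V/def2-TZVP//B3LYP-D3(BJ)/def2-SVP in the gas phase. Judged by how far the bond changes have come, the transition state is early. The path has a single stage.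

For the new bond itself, the place to read is the middle of its own change. N7-N4 reaches half of its change at 59% of the stretch of the path in which the bonds change.

The final look at the same pair of atoms comes at the close of the stretch. 99% into the stretch of the path in which the bonds change, the electronic energy at B3LYP-D3(BJ)/def2-SVP in the gas phase stands at 8.9 kcal/mol above the minimum at the reactant end of the path; N7-N4 is 1.42 Å long (bond order 1.11). The point at 99% of that stretch is not the path's end: its energy stands 3.6 kcal/mol above the minimum at the product end of the path. The step carries a 5.3 kcal/mol reaction energy in electronic energy between the minima at the two ends of the path at B3LYP-D3(BJ)/def2-SVP in the gas phase. B3LYP-D3(BJ)/def2-SVP puts this step's reaction energy too high: on the same geometries ωB97M-V/def2-TZVP gives -1.8 kcal/mol.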